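`CC(C)(C)O[C:8]1=[CH:6][C:4](=O)[C@@H:5]1C#N`

Look at what sits on the ring atoms of this reactant, one atom at a time. C8 carries a tert-butoxy group through its oxygen, C5 carries the cyano group and a hydrogen, C4 carries the carbonyl oxygen, and C6 carries a hydrogen. Write the reaction down: `CC(C)(C)O[C:8]1=[CH:6][C:4](=O)[C@@H:5]1C#N>>CC(C)(C)O/[C:8]([CH:6]=[C:4]=O)=[CH:5]/C#N`. What ring do you have on the left? Count round it: C8, C6, C4 and C5 make a four-membered ring, with a double bond between C8 and C6 and the ketone at C4, so the reactant is a cyclobutenone. And on the right? There is an open chain, with no ring at all. Follow it from one end: the oxygen, C4, C6, C8, C5, then the cyano group.

Which bond has gone? Check each pair of ring neighbours, and you find that C4 and C5 are joined on the left and apart on the right, so C4-C5 breaks. That is the ring bond between the carbonyl carbon and the carbon with the cyano group. No bond forms between atoms that were apart. What do the two ends do? Read the drawn bonds along the chain. C4-C6 rises to a double bond, and C4 now has double bonds on both sides, to C6 and to its oxygen: the product is a ketene. C8-C5 rises to a double bond, which puts the tert-butoxy group and the cyano group on the two ends of one alkene. C6-C8 drops to a single bond. And the stereocentre? C5 is a stereocentre on the left; on the right it is a doubly bonded carbon with its hydrogen and its cyano group, and the stereocentre is gone.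

How high is the barrier to this opening? Each number in a solvent rests on single points at the gas-phase geometries, in electronic energy at B3LYP-D3(BJ)/def2-SVP, and is set against the gas phase; the barrier is counted from the minimum at the reactant end of the path; up to 0.5 kcal/mol counts as about the same. The calculation finds a barrier of 19.7 kcal/mol in the gas phase. In acetonitrile the conductor-like model lowers the barrier by 0.2 kcal/mol and SMD raises it by 0.1 kcal/mol: both count as about the same as in the gas phase. In toluene the conductor-like model leaves the barrier unchanged to the tenth of a kcal/mol and SMD raises it by 0.4 kcal/mol: both count as about the same as in the gas phase. Between the two solvents in the conductor-like model the barrier differs by 0.2 kcal/mol, which counts as about the same. The charges are IAO charges. The labelled atoms are C4, C5, C6 and C8, the four ring atoms of the reactant as drawn: C4-C5 breaks, C4-C6 and C8-C5 rise to double bonds, and C6-C8 drops to a single bond. At the transition state the labelled atoms bear 0.25 e more charge, signs aside, than at the reactant end of the path. Of every 100 steps computed alike whose labelled atoms bear over 0.10 e more charge, signs aside, at the transition state, acetonitrile in the conductor-like model lowers the barrier in 64, leaves it about the same in 20 and raises it in 16: this step is one of the 20 with about the same barrier; in SMD acetonitrile leaves this step's barrier about the same.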